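Amino groups sit on all three carbon atoms that react in this step of a single open-chain molecule: `C/[C:5](N)=[N:1]\[C:7](N)=[CH:2]/N>>C[C:5]1(N)[N:1]=[C:7](N)[CH:2]1N`. A class here gathers steps in which the same bonds change; in this step a carbon-carbon bond forms, a carbon-nitrogen single bond becomes a double bond, a carbon-carbon double bond becomes a single bond and a carbon-nitrogen double bond becomes a single bond; its fellow members are steps that start from one molecule, from a public data set, recomputed here. The class takes in which changing bonds share an atom and leaves out all else in a structure; in size the members go up to 10 non-hydrogen atoms. The reacting atoms of the reactant run along the chain as C5, N1, C7 and C2, with two double bonds joined by a single bond. At one end, C5 carries a methyl group and an amino group and is doubly bonded to N1. N1 bears only its two links in the chain, to C5 and to C7. C7 carries the middle amino group and is doubly bonded to C2. At the other end, C2 carries its own amino group and one hydrogen. The two ends of this stretch, C5 and C2, are the atoms that join: the C5-C2 bond forms. In the same step the C5-N1 bond drops to a single bond, the C7-C2 bond drops to a single bond, and the C7-N1 bond rises to a double bond. The product holds a four-membered ring, closed by the new C5-C2 bond, with its double bond between C7 and N1. C5 now bears the methyl group, the amino group, N1 and C2; C2 now bears the amino group, the hydrogen, C5 and C7. Both barriers are electronic energies in the gas phase, counted from the minimum at the reactant end of the path, on geometries from B3LYP-D3(BJ)/def2-SVP. Between B3LYP/def2-SVP and B3LYP-D3(BJ)/def2-SVP this step's barrier moves by -0.3 kcal/mol: from 36.2 kcal/mol to 35.9 kcal/mol. Its class, 289 steps computed alike, has a median of -0.3 kcal/mol for that change, with eight of ten from -0.8 kcal/mol to +0.1 kcal/mol: this step lies inside that span. The class's median move is small, -0.3 kcal/mol, so it is the allowance that counts; for a next step computed alike expect the barrier at B3LYP-D3(BJ)/def2-SVP within 0.5 kcal/mol of its barrier at B3LYP/def2-SVP plus the class's median: of the steps counted, eight of ten or more bear that out. Taken as it is, this step's barrier at B3LYP/def2-SVP misses the one at B3LYP-D3(BJ)/def2-SVP by 0.3 kcal/mol; once the median is added the distance is 0.0 kcal/mol (the sum: 35.9 kcal/mol): within the allowance. The 289 steps counted include this step.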